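The frontier orbital energies of the two molecules in `CC[C:9]#[N+:5][O-:1].FC(F)(F)[C:4]#[N:8]>>CC[c:9]1[n:5][o:1][c:4](C(F)(F)F)[n:8]1` give the starting point for this step. The step drawn here, read from left to right, is a 1,3-dipolar cycloaddition of a nitrile oxide to a cyano group. Partner A is `CC[C:9]#[N+:5][O-:1]`, which bears O1, N5 and C9, and partner B is `[N:8]#[C:4]C(F)(F)F`, which bears C4 and N8. For the energies that matter below, here the level is ωB97M-V/def2-TZVP//B3LYP-D3(BJ)/def2-SVP in the gas phase, energies are told in electronic energy and a barrier is measured from the separated molecules, save where something else is named. Where do the frontier levels of the two molecules stand? Partner A has the HOMO of partner A at -6.8 eV at B3LYP-D3(BJ)/def2-SVP and the LUMO of partner A at 0.6 eV at B3LYP-D3(BJ)/def2-SVP. Partner B has the HOMO of partner B at -10.7 eV at B3LYP-D3(BJ)/def2-SVP and the LUMO of partner B at -0.9 eV at B3LYP-D3(BJ)/def2-SVP. Which pairing of a filled with an empty orbital lies closer? The gap from the HOMO of partner B to the LUMO of partner A at B3LYP-D3(BJ)/def2-SVP, 11.2 eV, is larger than the gap from the HOMO of partner A to the LUMO of partner B at B3LYP-D3(BJ)/def2-SVP, 5.9 eV.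

The drawn structures state what has to happen. Two bonds form, C9-N8 and O1-C4. The product holds a five-membered ring. C9 bears an ethyl group and C4 a trifluoromethyl group, while N5 carries the formal positive charge and O1 the formal negative one. The bonds C9-N5, N5-O1 and N8-C4 stay in the ring as drawn, which leaves open what happens to their orders. How far apart are the reacting atoms at the saddle point, where a ring of five atoms takes shape? The optimised structure has C9-N8 at 2.12 Å and O1-C4 at 2.08 Å at the transition state. The path ends with a C9-N8 distance of 1.38 Å at the product end of the path and an O1-C4 distance of 1.33 Å.

Which of the two new bonds has come further? To follow this, note that the charges are IAO charges and the bond orders are of Wiberg's kind, in the IAO basis, at B3LYP-D3(BJ)/def2-SVP. The saddle point shows a C9-N8 bond order of 0.27 at the transition state and an O1-C4 bond order of 0.27. At the transition state, O1-C4 and C9-N8 are about equally far along, and on average the two forming bonds stand at 22% of their change in bond order at the transition state. What remains of the bonds already present? The structure keeps an N5-O1 bond order of 1.33, a C9-N5 bond order of 2.18 and an N8-C4 bond order of 2.60. Along the path the bonds change in one stage, and the transition state is early.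

Which partner gives electrons? Partner A has given up 0.11 e of charge at the transition state, and partner B has taken up 0.11 e of charge at the transition state. The carbon end of partner A has 0.00 e on C9 at the reactant end of the path and then 0.14 e on C9 at the transition state. The nitrogen end of partner B has -0.18 e on N8 at the reactant end of the path and then -0.25 e on N8 at the transition state.

How high is the barrier? The calculation gives a barrier of 8.5 kcal/mol at ωB97M-V/def2-TZVP//B3LYP-D3(BJ)/def2-SVP in the gas phase, in electronic energy, above the separated molecules. What does it cost to bend each partner into shape? The electronic distortion energy of partner B at B3LYP-D3(BJ)/def2-SVP in the gas phase, 4.9 kcal/mol, is smaller than that of partner A, 20.9 kcal/mol. The two bent molecules then meet with an electronic interaction energy of -19.6 kcal/mol between the two distorted partners at the transition state at B3LYP-D3(BJ)/def2-SVP in the gas phase. The 20.9 kcal/mol of electronic energy to distort partner A, the 4.9 kcal/mol of electronic energy to distort partner B and the electronic interaction energy of -19.6 kcal/mol between them add up to the barrier of 6.2 kcal/mol in electronic energy above the separated molecules at B3LYP-D3(BJ)/def2-SVP in the gas phase. Where does the step end? The path closes with a -64.3 kcal/mol reaction energy at ωB97M-V/def2-TZVP//B3LYP-D3(BJ)/def2-SVP in the gas phase, in electronic energy, between the separate, relaxed molecules of the two sides.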